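Which groups sit on or next to the reacting atoms? The step is drawn as `CC(C)(C)OC(=O)[C:8]([S:2][CH2:4][CH:5]=[CH2:1])=[CH2:3]>>CC(C)(C)OC(=O)[C:8](=[S:2])[CH2:3][CH2:1][CH:5]=[CH2:4]`. C8 carries the tert-butyl ester group, the sulfur S2 and the methylene end C3. S2 also carries the allyl chain of C4, C5 and C1.

Which bonds change? C3-C1 forms and S2-C4 breaks. C8-S2 rises to a double bond, C4-C5 rises to a double bond, C3-C8 drops to a single bond and C5-C1 drops to a single bond. At the saddle point the reacting atoms form a ring of six atoms, in the boat shape.

The step drawn here, read from left to right, is a Claisen-type [3,3]-sigmatropic rearrangement of an allyl vinyl or allyl aryl ether, sulfide or amine.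

What would one expect from these structures? The forecaster reasoned that sulfur would weaken the bond being broken. It thought the ester group on C8 should lower the barrier somewhat, on the mistaken premise that the ester accepts density from the sulfur lone pair, which in the reactant delocalizes onto C3 and not into the cross-conjugated ester. The boat shape was expected to add to the barrier. The forecaster argued that the new carbon-carbon bond would be strong and that the new carbon-sulfur pi bond would be weak. It expected conjugation with the ester carbonyl to add some stabilization. The forecaster concluded that the step should be exothermic.

How high is the climb? Here the level is ωB97M-V/def2-TZVP//B3LYP-D3(BJ)/def2-SVP in the gas phase, energies are told in electronic energy and a barrier is measured from the reactant at its lowest located minimum, save where something else is named. The calculation arrives at a barrier that comes to 31.9 kcal/mol in electronic energy above the reactant at its lowest located minimum at ωB97M-V/def2-TZVP//B3LYP-D3(BJ)/def2-SVP in the gas phase. The blind forecast of 27.0 kcal/mol for the barrier in electronic energy above the reactant at its lowest located minimum at ωB97M-V/def2-TZVP//B3LYP-D3(BJ)/def2-SVP in the gas phase turned out 4.9 kcal/mol too low.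

From where is it counted? Taken from the path's own end, the same saddle point carries a barrier that comes to 30.9 kcal/mol in electronic energy above the minimum at the reactant end of the path at ωB97M-V/def2-TZVP//B3LYP-D3(BJ)/def2-SVP in the gas phase.

What does the choice of level do? Keeping the structures of the saddle point and of the minima on both sides as B3LYP-D3(BJ)/def2-SVP gave them, the barrier in electronic energy above the reactant at its lowest located minimum in the gas phase is 24.9 kcal/mol at B3LYP-D3(BJ)/def2-SVP, 29.4 kcal/mol at M06-2X/6-311+G(d,p), 27.0 kcal/mol at PBE0-D3(BJ)/def2-TZVP and 31.9 kcal/mol at ωB97M-V/def2-TZVP. Taking the geometry's own level as the base, from B3LYP-D3(BJ)/def2-SVP to M06-2X/6-311+G(d,p)//B3LYP-D3(BJ)/def2-SVP the barrier, counted from the reactant at its lowest located minimum, rises by 4.5 kcal/mol; both barriers are in electronic energy in the gas phase. Likewise, from B3LYP-D3(BJ)/def2-SVP to PBE0-D3(BJ)/def2-TZVP//B3LYP-D3(BJ)/def2-SVP the barrier, counted from the reactant at its lowest located minimum, rises by 2.1 kcal/mol; both barriers are in electronic energy in the gas phase.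

What does a surrounding medium do? At B3LYP-D3(BJ)/def2-SVP, in electronic energy, a conductor-like polarizable continuum model of acetonitrile in place of the gas phase lowers the barrier, counted from the reactant at its lowest located minimum, by 1.6 kcal/mol. Beside it, at B3LYP-D3(BJ)/def2-SVP, in electronic energy, the SMD (solvation model based on density) continuum model of acetonitrile in place of the gas phase lowers the barrier, counted from the reactant at its lowest located minimum, by 1.9 kcal/mol. Then, at B3LYP-D3(BJ)/def2-SVP, in electronic energy, a conductor-like polarizable continuum model of toluene in place of the gas phase moves the barrier, counted from the reactant at its lowest located minimum, by 0.8 kcal/mol: the two values count as about the same. And at B3LYP-D3(BJ)/def2-SVP, in electronic energy, the SMD (solvation model based on density) continuum model of toluene in place of the gas phase lowers the barrier, counted from the reactant at its lowest located minimum, by 1.3 kcal/mol.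

Where does the step lead? The path shows a reaction energy that comes to -0.6 kcal/mol in electronic energy between the minima at the two ends of the path at ωB97M-V/def2-TZVP//B3LYP-D3(BJ)/def2-SVP in the gas phase. It also carries a reaction energy that comes to -1.6 kcal/mol in electronic energy between the minima at the two ends of the path at B3LYP-D3(BJ)/def2-SVP in the gas phase. The step shows a reaction energy that comes to -0.3 kcal/mol in electronic energy between the reactant and the product, each at its lowest located minimum at ωB97M-V/def2-TZVP//B3LYP-D3(BJ)/def2-SVP in the gas phase. On the energy of the whole step, the blind forecast of -7.0 kcal/mol for the reaction energy in electronic energy between the reactant and the product, each at its lowest located minimum at ωB97M-V/def2-TZVP//B3LYP-D3(BJ)/def2-SVP in the gas phase turned out 6.7 kcal/mol too low.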